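The question is which bonds change in the step `N(c1[c:9]ccc(c1F)F)(C[CH:2]=[CH2:1])C(N[C@H](C)c1ccccc1)=O>>c1c[c:9]2[CH2:1][CH:2]CN(C(N[C@@H](c3ccccc3)C)=O)c2c(c1F)F`, what the transition state looks like, and how high the barrier is.

One bond has to be made, C1-C9, and none has to be broken as drawn. C9 is the ring carbon that bears the unpaired electron in the reactant, and C1 is the terminal methylene carbon of the allyl group. C1-C2 becomes single, and in the product the unpaired electron sits on C2. The step is a closure of a six-membered ring by an aryl radical on an allyl group.

The ring carbon next to C9 on one side bears the nitrogen that also holds the allyl group, so the two reacting carbons are tethered through that nitrogen. One fluorine stands on the other neighbour of the nitrogen-bearing carbon, and a second on the carbon beyond it.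

How long is the forming bond at the saddle point, and how far has the alkene bond stretched there? For the alkene unit, the computation gives C1-C2 of length 1.32 Å at the path's reactant end. The two bonds in question come out as C1-C9 at 2.33 Å in the transition state and C1-C2 at 1.35 Å in the transition structure. The new ring carries a C1-C9 distance of 1.51 Å in the path's last minimum and C1-C2 at 1.49 Å at the path's product end.

Now the energy: how high does the barrier lie, and what is the balance of the whole step? For these numbers, gas-phase free energy (low modes treated after Grimme, 298 K, 1 atm) is meant, measured from the starting minimum. The energies and coordinates were computed with OrbMol v2 (a neural network potential). This step has a barrier that comes to 3.8 kcal/mol. Closing the ring comes with a reaction energy of -39.1 kcal/mol from the first minimum to the last. One initial conformer underlies the barrier. The potential approximates ωB97M-V in def2-TZVPD.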